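`C[C:6](C)=[O+:3][O-:4].Clc1ccccc1C[OH:9]`

Which bonds have to be made and broken among the named atoms C6, O3, O4, O9 and H9 in this reaction: `C[C:6](C)=[O+:3][O-:4].Clc1ccccc1C[OH:9]>>C[C:6](C)([O:3][OH:4])[O:9]Cc1ccccc1Cl`?

The step drawn here, read from left to right, is an addition of the O-H bond of a single water or alcohol molecule across a carbonyl oxide, computed in the gas phase.

What are the two molecules on the left? The carbonyl oxide is an open chain of C6, O3 and O4. C6 is double-bonded to O3, O3 carries a formal positive charge, and the terminal oxygen O4 carries a formal negative charge. Two methyl groups stand on C6. The alcohol is a benzene ring with a chlorine atom on one carbon and a methylene group on the neighbouring carbon, and that methylene group bears the hydroxyl oxygen O9 with its hydrogen H9.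

What becomes of the named atoms? C6-O9 forms, and this new bond joins the two molecules. O9-H9 breaks and O4-H9 forms, with H9 bonded to the alcohol oxygen on the left and to the terminal oxygen on the right. C6-O3 drops to a single bond.

What stands on the right? It is one neutral molecule with no formal charges. C6 holds a hydroperoxide group through O3, and O9 is an ether oxygen between C6 and the methylene group of the chlorinated benzyl unit.

Each reaction energy is the difference between the separate, relaxed molecules of the two sides: what the product side has, less what the reactant side has; in this class two molecules become one; geometries, harmonic frequencies and energies are all computed at B3LYP-D3(BJ)/def2-SVP in the gas phase.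

This step's reaction energy: -44.6 kcal/mol in electronic energy, -41.8 kcal/mol with zero-point energy; the correction is +2.8 kcal/mol.

The correction is a change in zero-point energy, the energy that every vibration keeps even at absolute zero: two molecules end as one, so free motion has turned into further vibrations, and the product side holds more zero-point energy.

Over all 22,029 computed steps in which two molecules become one, whatever their class, none larger than 28 non-hydrogen atoms, around a median of +4.5 kcal/mol, four in five of the corrections lie from +3.4 kcal/mol to +5.6 kcal/mol; where no class is known, add 4.5 kcal/mol to the electronic reaction energy and keep a margin of 1.1 kcal/mol. That count is mostly of cycloadditions, though, and a whole class of any kind can lie outside its margin.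

Set apart as this class, 95 counted steps show a median correction of +3.7 kcal/mol, with +2.9 kcal/mol to +4.9 kcal/mol for four in five; this step lies under that range.

The class's rule gives a further step's reaction energy with zero-point energy as its electronic reaction energy plus 3.7 kcal/mol, give or take 1.2 kcal/mol (how far that range reaches from its median); it is the correction's spread that the margin measures: how accurate the reaction energy is at this level is another matter.

On this step, by the count of molecules alone, -44.6 kcal/mol plus 4.5 kcal/mol gives -40.1 kcal/mol, 1.7 kcal/mol from the computed -41.8 kcal/mol: outside the count's margin of 1.1 kcal/mol.

By the class's rule the estimate is -44.6 kcal/mol plus 3.7 kcal/mol, or -40.9 kcal/mol: a gap of 0.9 kcal/mol to the computed -41.8 kcal/mol, inside that rule's margin of 1.2 kcal/mol; the nearer estimate is the class's; a step beyond the end of the class's range that lies nearer the median can still lie inside the class's margin, which is that range's longer side.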